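Look with me at this step: `COc1ccc([C:8]2([C:6](=O)[N:9]=[N+:3]=[N-:2])CCC2)cc1>>COc1ccc([C:8]2([N:9]=[C:6]=O)CCC2)cc1.[N:3]#[N:2]`. The step drawn here, read from left to right, is a Curtius rearrangement. Which bonds have to be made and broken? C8-N9 forms, while C8-C6 and N9-N3 break.

What stands on the left? One molecule, an acyl azide. C6 is its carbonyl carbon, and the neighbours of C6 are the carbonyl oxygen, C8 and N9. From N9 runs a chain of three nitrogens, N9, N3 and N2, drawn with a double bond between N9 and N3 and another between N3 and N2. N3 carries a formal plus charge and N2 a formal minus charge.

The molecule also holds a four-membered carbon ring and a benzene ring with a methoxy group. What sits at C8? It is a member of the four-membered ring and has four carbon neighbours: C6, two ring methylene carbons and the benzene carbon para to the methoxy group.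

And on the right? Two molecules. One is an isocyanate, in which the neighbours of N9 are C8 and C6. C6-N9 rises to a double bond, and C6 is now joined to N9 and to its oxygen, with a double bond to each. The other molecule is dinitrogen, made up of N3 and N2, and you see N3-N2 drawn as a triple bond. Where have the formal charges gone? Neither product carries any.

The two levels differ in how the energy is computed, not in the structures: the geometries are those of B3LYP-D3(BJ)/def2-SVP; reaction energies are differences between the separate, relaxed molecules of the two sides; the energies are electronic, in the gas phase. From B3LYP-D3(BJ)/def2-SVP to ωB97M-V/def2-TZVP this step's reaction energy goes from -43.6 kcal/mol to -53.4 kcal/mol; the shift is -9.8 kcal/mol. Over 224 counted steps of this class, the same change of level shifts the reaction energy by -9.1 kcal/mol in the median, by -9.6 kcal/mol to -8.6 kcal/mol in eight of ten; this step is among those counted and lies under that span. As to a further step of the class, the class's rule gives that step's reaction energy at ωB97M-V/def2-TZVP as the one at B3LYP-D3(BJ)/def2-SVP less 9.1 kcal/mol; 0.5 kcal/mol is the margin, as far as that span reaches from the median; such a margin covers the move from one level to the other and says nothing of the error left at the second. This step by the rule: -43.6 kcal/mol less 9.1 kcal/mol comes to -52.7 kcal/mol; the calculation at ωB97M-V/def2-TZVP has -53.4 kcal/mol; the two values lie 0.7 kcal/mol apart, outside the margin.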